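The bonds to make and break are named by the labels of `C[C:6]#[N+:10][C-:1](c1ccco1)[CH:4]=[C:9](C)[CH3:3]>>C/[CH:6]=[N:10]/[C:1](c1ccco1)=[CH:4]\[C:9](C)=[CH2:3]`: H3-C6 forms and H3-C3 breaks. As drawn, from left to right, this step is a [1,6] shift of hydrogen from a methyl group, cis to the dipole on the far carbon of the vinyl group, to the nitrile carbon of a C-vinyl nitrile ylide, giving a 2-azatriene. The starting molecule `C[C:6]#[N+:10][C-:1]([CH:4]=[C:9](C)[CH3:3])c1ccco1` is neutral overall and has two formal charges: N10 carries the positive one and C1 the negative one. On one side of N10 lies C6, held to it by a triple bond and carrying a methyl group. On the other side lies C1, which bears the vinyl group and a furan ring, joined through the ring carbon next to oxygen. In the vinyl group, C4 carries one hydrogen and is doubly bonded to C9, and C9 bears two methyl groups. One of these is C3, the carbon that holds H3. In the step, C3-C9 rises to a double bond, C4-C1 rises to a double bond, and C9-C4 drops to a single bond. The product `[CH2:3]=[C:9](C)/[CH:4]=[C:1](\[N:10]=[CH:6]\C)c1ccco1` has no formal charges. Its C6 now bears the former H3 beside the methyl group and has a double bond to N10, and C3 is a methylene end. One level throughout, B3LYP-D3(BJ)/def2-SVP, gas phase, geometries and harmonic frequencies included; in this class one molecule passes through the saddle point; each barrier is taken from the reactant at its lowest located minimum. Zero-point energy is what a molecule's vibrations keep at absolute zero; a barrier takes in its change from starting point to saddle point. This step's correction, -2.5 kcal/mol, is the barrier with zero-point energy, 8.7 kcal/mol, less the electronic barrier, 11.2 kcal/mol. -2.2 kcal/mol is the median correction over 166 of the class's steps, and -2.5 kcal/mol to -2.0 kcal/mol holds four in five of them; the step told here lies at the lower end of that range. With 2.2 kcal/mol taken off, the electronic barrier met the barrier with zero-point energy within 0.3 kcal/mol in at least four of five counted steps; the same serves for a further step of the class. Here: 9.0 kcal/mol with the median correction, 8.7 kcal/mol by the calculation: 0.3 kcal/mol apart, inside the margin.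

How often such an estimate holds was counted on some computed cases of the class; for further cases it may hold less often.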